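`Br[C:6]#[N+:3][O-:2].CC(C)C(=O)[CH:8]=[CH2:7]>>CC(C)C(=O)[C@@H:8]1[O:2][N:3]=[C:6](Br)[CH2:7]1`

`[CH:6]#[N+:3][O-:2].CC(C)C(=O)[CH:8]=[CH2:7]>>CC(C)C(=O)[C@H:8]1[O:2][N:3]=[CH:6][CH2:7]1`

The pair shown is made of two reactions of a single class: from left to right as drawn, a 1,3-dipolar cycloaddition of a nitrile oxide to an alkene each time.

Same alkene in both reactions: an isopropyl ketone whose carbonyl carbon carries C8, with C7 as the methylene end of the double bond. Left-hand side of the bromo member: that ketone plus the nitrile oxide `Br[C:6]#[N+:3][O-:2]`. Left-hand side of the hydrogen member: the same ketone plus the nitrile oxide `[CH:6]#[N+:3][O-:2]`. Each nitrile oxide is a chain of C6, N3 and O2, with a formal plus on N3 and a formal minus on O2. Right-hand side, each time: one molecule, `CC(C)C(=O)[C@@H:8]1[O:2][N:3]=[C:6](Br)[CH2:7]1` for the bromo member and `CC(C)C(=O)[C@H:8]1[O:2][N:3]=[CH:6][CH2:7]1` for the hydrogen member, with a five-membered ring of O2, N3, C6, C7 and C8. Two bonds form in both members: C6-C7 and O2-C8. C7-C8 drops to a single bond. C6-N3, triple on the left, is double on the right. The formal charges on N3 and O2 are gone. No drawn bond breaks. The one changed group is the substituent on C6: bromine in the bromo member, hydrogen in the hydrogen member. It sits directly on C6 on both sides, so on an atom whose bonds change; on the right, C6 is the ring carbon bonded to N3 and C7.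

The level B3LYP-D3(BJ)/def2-SVP and electronic energy are common to the four reaction energies; for both members the reaction energy is taken between the separate, relaxed molecules of the two sides, right-hand side less left-hand side; the four numbers rest on the structures optimised in the gas phase; reaction energies are ranked with their signs, the more negative being the lower, and not ranked at 1.0 kcal/mol or less apart.

For the reaction energy in the gas phase the calculation returns -50.7 kcal/mol for the bromo member and -43.2 kcal/mol for the hydrogen member; the bromo member's reaction energy is the lower of the two, by 7.5 kcal/mol.

In a conductor-like polarizable continuum model of toluene, -50.4 kcal/mol is computed as the reaction energy of the bromo member, -42.6 kcal/mol as that of the hydrogen member: the bromo member is lower in reaction energy by 7.8 kcal/mol.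

The hydrogen member's reaction energy less the bromo member's equals the energy of an exchange on paper, in which the hydrogen member's reaction runs forwards and the bromo member's backwards.

Between the gas phase and the conductor-like model of toluene the shifts in reaction energy are +0.3 kcal/mol for the bromo member, +0.6 kcal/mol for the hydrogen member: the difference goes from +7.5 kcal/mol to +7.8 kcal/mol, a change of 0.3 kcal/mol.

Within the class (865 counted pairs from 961 reactions), one reaction energy shifts by 0.4 kcal/mol and a pair's difference by 0.3 kcal/mol (median sizes); in eight pairs out of ten the difference changes by 0.7 kcal/mol at most; 624 pairs can be ranked in the gas phase, and in the conductor-like model of toluene the ranking is unchanged in 589, reversed in none and lost, as too close, in 35; this pair is part of that count.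

Given a further pair from this class, the difference in the conductor-like model of toluene can be put equal to the one in the gas phase, a rule that is off by 0.7 kcal/mol or less eight times out of ten; in 589 of the 624 ranked pairs the lower member stays the same; the 0.3 kcal/mol of a difference compares with 0.4 kcal/mol for a reaction energy on its own: larger, though not double; the accuracy of the continuum model is not what these counts test.

This pair: a change of 0.3 kcal/mol in the difference, within the 0.7 kcal/mol that covers eight pairs in ten; the ranking is the same both times: the bromo member lies lower in the gas phase and in the conductor-like model of toluene.

How often such an estimate holds was counted on some computed cases of the class; for further cases it may hold less often.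

With the geometries unchanged, a better level, ωB97M-V/def2-TZVP, gives gas-phase reaction energies of -58.1 kcal/mol for the bromo member and -49.5 kcal/mol for the hydrogen member.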